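The forecaster had the two drawn molecules, the drawn product, and the list of bonds that change. It had no geometry, no energy and no charge from any calculation. What the drawings give is this: partner A is `N=[C:8]=[O:3]`, which bears O3 and C8, and partner B is `C[CH2:1][NH:2]O`, which bears C1 and N2. The whole step is `C[CH2:1][NH:2]O.N=[C:8]=[O:3]>>[H]/N=[C:8](/[O:3][CH2:1]C)[NH:2]O`.

What has to happen can be read from the drawings. N2-C8 forms and C1-O3 forms, while C1-N2 breaks. The ethyl group therefore leaves the nitrogen atom and ends up on the oxygen atom, and the nitrogen atom ends up on the central carbon of the other molecule. The reacting atoms N2, C8, O3 and C1 close a ring of four atoms at the transition state.

How did the forecaster get from there to a barrier? The forecaster reasoned that two events are fused here, an addition of nitrogen to carbon and a hand-over of a saturated carbon between two heteroatoms. The addition alone was expected to be easy. The forecaster thought that the hand-over would be costly, since the migrating carbon would have to carry two stretched partial bonds. It reasoned that a four-membered array could not offer the in-line arrangement that a substitution at saturated carbon would want. The neighbouring hydroxyl, methyl and terminal nitrogen groups were expected to help only slightly. The forecaster concluded that the alkyl shift would set the height of the barrier.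

How did it reach the lengths and the position of the transition state? The forecaster argued that the nitrogen atom should be attached to C8 before the oxygen atom could pull the ethyl group away, so that the new nitrogen-carbon contact should stand close to its final length. The contact between C1 and O3 was expected to be a weak partial bond to a carbon in transit. The forecaster inferred that a transition state with the addition advanced and the migration going on should lie late.

Now to the optimised saddle point, beginning with the addition. Its geometry has N2-C8 at 1.49 Å at the transition state, to be set beside N2-C8 at 1.40 Å at the product end of the path. On this contact, the blind forecast of 1.58 Å for N2-C8 at the transition state is 0.09 Å longer than the calculated value and counts as a hit.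

The next question concerns the migrating carbon and its new partner. Here the structure shows C1-O3 at 2.18 Å, and the path ends with C1-O3 at 1.43 Å at the product end of the path. The blind forecast of 2.05 Å for C1-O3 at the transition state is 0.13 Å shorter than the calculated value and counts as a hit.

The bond that the ethyl group gives up completes the ring. It starts as C1-N2 at 1.46 Å at the reactant end of the path and is found as C1-N2 at 2.21 Å at the transition state.

How far have the bonds come in terms of electrons? A convention is needed here: bond orders are Wiberg bond orders in the IAO basis and charges are IAO charges, at B3LYP-D3(BJ)/def2-SVP. By that count, N2-C8 has covered 81% of the way to its product bond order at the transition state, while C1-O3 has covered 37% of the way to its product bond order. For the breaking bond, C1-N2 has covered 66% of the way to its product bond order. As an overall figure, the three forming and breaking bonds have made 61% of their change in bond order on average. Regarding where on the path the saddle point stands, the blind forecast that the transition state would be late holds: the transition state is late.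

What does it cost to bring each molecule into the shape that it has at the saddle point? For the energies, energies are given in electronic energy at ωB97M-V/def2-TZVP//B3LYP-D3(BJ)/def2-SVP in the gas phase, unless something else is named, and a barrier is counted from the complex of the two partners. Split into its parts, the 39.3 kcal/mol of electronic energy to distort partner A, the 80.5 kcal/mol of electronic energy to distort partner B and the electronic interaction energy of -56.1 kcal/mol between them add up to the barrier of 63.7 kcal/mol in electronic energy above the separated molecules at B3LYP-D3(BJ)/def2-SVP in the gas phase.

How high is the barrier, then? The answer of the calculation is a barrier in electronic energy above the complex of the two partners at ωB97M-V/def2-TZVP//B3LYP-D3(BJ)/def2-SVP in the gas phase that comes to 74.2 kcal/mol. Set against this number, the blind forecast of 45.0 kcal/mol for the barrier in electronic energy above the complex of the two partners at ωB97M-V/def2-TZVP//B3LYP-D3(BJ)/def2-SVP in the gas phase lies 29.2 kcal/mol under the calculated value.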